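Start with what you can read off the drawing: `CCO[C:4](/[CH:6]=[CH:8]/CCC[CH:1]=[CH2:9])=[CH2:7]>>CCO[C:4]1=[CH:6][C@H:8]2CCC[C@@H:1]2[CH2:9][CH2:7]1`. C4 carries the ethoxy group and is double-bonded to the methylene end C7. C4 is also joined to C6, and C6 is double-bonded to C8. C8 carries a three-carbon chain that runs to C1, and C1 is double-bonded to the terminal carbon C9. Which bonds must form? C8-C1 and C7-C9 form. C6-C4 rises to a double bond, while C8-C6, C4-C7 and C1-C9 each drop to a single bond. The drawn product has a six-membered ring fused to a five-membered ring.

As drawn, from left to right, this step is an intramolecular Diels-Alder reaction.

What would you expect from these structures alone? The forecaster reasoned that the ethoxy group on C4 should help only a little, because the alkene at C1 and C9 carries no acceptor. It expected a barrier of the unactivated kind. The forecaster thought the chain should hold the partners close and that folding it into a five-membered ring would cost something. The forecaster judged that the trans arrangement would force a twisted approach. For the whole step, it reasoned that two sigma bonds replacing two weaker pi interactions should make the step strongly downhill. It expected the new ring and its trans fusion to trim that release.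

How high is the barrier, then? You need a convention first: unless something else is named, an energy here is an electronic energy at ωB97M-V/def2-TZVP on geometries from B3LYP-D3(BJ)/def2-SVP in the gas phase and a barrier is counted from the reactant at its lowest located minimum. The calculation gives a barrier of 34.1 kcal/mol at ωB97M-V/def2-TZVP//B3LYP-D3(BJ)/def2-SVP in the gas phase, in electronic energy, above the reactant at its lowest located minimum. The blind forecast of 24.0 kcal/mol for the barrier in electronic energy above the reactant at its lowest located minimum at ωB97M-V/def2-TZVP//B3LYP-D3(BJ)/def2-SVP in the gas phase came out 10.1 kcal/mol too low.

That is the bare electronic energy, and other kinds of energy can stand in its place. Zero-point energy is the vibrational energy that a molecule keeps even in its lowest vibrational state. With that term included, you reach a barrier of 34.7 kcal/mol at ωB97M-V/def2-TZVP//B3LYP-D3(BJ)/def2-SVP in the gas phase, in electronic energy with zero-point energy, above the reactant at its lowest located minimum. Enthalpy brings a barrier of 33.5 kcal/mol at ωB97M-V/def2-TZVP//B3LYP-D3(BJ)/def2-SVP in the gas phase, in enthalpy, above the reactant at its lowest located minimum. Free energy is next, with a barrier of 37.4 kcal/mol at ωB97M-V/def2-TZVP//B3LYP-D3(BJ)/def2-SVP in the gas phase, in free energy (harmonic, 1 atm), above the reactant at its lowest located minimum. And the low modes and the standard state? Treating both gives a barrier of 36.6 kcal/mol at ωB97M-V/def2-TZVP//B3LYP-D3(BJ)/def2-SVP in the gas phase, in free energy (low modes after Grimme, 1 M), above the reactant at its lowest located minimum.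

Now keep the structures and change the method. On the geometries optimised at B3LYP-D3(BJ)/def2-SVP, the saddle point's and those of the minima on both sides, the barrier in electronic energy above the reactant at its lowest located minimum in the gas phase comes to 29.0 kcal/mol at B3LYP-D3(BJ)/def2-SVP, 33.5 kcal/mol at B3LYP/6-31G(d), 31.5 kcal/mol at B3LYP-D3(BJ)/def2-TZVP, 28.1 kcal/mol at PBE0-D3(BJ)/def2-TZVP and 34.1 kcal/mol at ωB97M-V/def2-TZVP. Take one of these against the geometry's own level: set against B3LYP-D3(BJ)/def2-SVP, B3LYP/6-31G(d)//B3LYP-D3(BJ)/def2-SVP raises the barrier, counted from the reactant at its lowest located minimum, by 4.5 kcal/mol; both barriers are in electronic energy in the gas phase.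

Does a surrounding medium matter? Going from the gas phase to the SMD (solvation model based on density) continuum model of acetonitrile at B3LYP-D3(BJ)/def2-SVP, in electronic energy, moves the barrier, counted from the reactant at its lowest located minimum, by 0.1 kcal/mol: the two values count as about the same. For the second medium, going from the gas phase to the SMD (solvation model based on density) continuum model of toluene at B3LYP-D3(BJ)/def2-SVP, in electronic energy, moves the barrier, counted from the reactant at its lowest located minimum, by 0.2 kcal/mol: the two values count as about the same.

Where does the step lead? The path ends with a -35.8 kcal/mol reaction energy at ωB97M-V/def2-TZVP//B3LYP-D3(BJ)/def2-SVP in the gas phase, in electronic energy, between the minima at the two ends of the path. The blind forecast of -40.0 kcal/mol for the reaction energy in electronic energy between the reactant and the product, each at its lowest located minimum at ωB97M-V/def2-TZVP//B3LYP-D3(BJ)/def2-SVP in the gas phase came out 5.2 kcal/mol too low.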